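How high is the barrier of this step, when one and the same saddle point can be quoted as several different numbers?

Let us start with the drawing, because everything else hangs on it: `C[CH2:1][OH:4].CC(C)/[CH:6]=[N:8]/C>>C[CH:1]=[O:4].CC(C)[CH2:6][NH:8]C`. On the left, C1 carries a methyl group, the hydrogen H1 and the oxygen O4, and O4 carries H4. In the second molecule, C6 carries an isopropyl group and is double-bonded to N8, and N8 carries a methyl group. Comparing the two sides, H1 moves from C1 to C6, and H4 moves from O4 to N8. So H1-C1 and O4-H4 break, while H1-C6 and H4-N8 form. C1-O4 rises to a double bond, and C6-N8 drops to a single bond.

The step drawn here, read from left to right, is an uncatalysed transfer of two hydrogens from an alcohol to an imine.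

Two questions are open. How high does the saddle point stand in each kind of energy, and from which starting point is it counted?

We need a convention before any number. The level is ωB97M-V/def2-TZVP//B3LYP-D3(BJ)/def2-SVP in the gas phase, the energies are given in electronic energy and a barrier is counted from the separated molecules, unless something else is named. For the bare saddle point, the calculation gives a barrier of 28.4 kcal/mol above the separated molecules, in electronic energy at ωB97M-V/def2-TZVP//B3LYP-D3(BJ)/def2-SVP in the gas phase.

Now go through the kinds of energy one at a time, keeping the separated molecules as the zero. Next comes a barrier of 26.6 kcal/mol above the separated molecules, in electronic energy with zero-point energy at ωB97M-V/def2-TZVP//B3LYP-D3(BJ)/def2-SVP in the gas phase. Enthalpy brings a barrier of 25.9 kcal/mol above the separated molecules, in enthalpy at ωB97M-V/def2-TZVP//B3LYP-D3(BJ)/def2-SVP in the gas phase. The harmonic free energy gives a barrier of 38.7 kcal/mol above the separated molecules, in free energy (harmonic, 1 atm) at ωB97M-V/def2-TZVP//B3LYP-D3(BJ)/def2-SVP in the gas phase. A separate treatment of the low modes leaves a barrier of 39.2 kcal/mol above the separated molecules, in free energy (low modes after Grimme, 1 atm) at ωB97M-V/def2-TZVP//B3LYP-D3(BJ)/def2-SVP in the gas phase.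

One choice remains, the standard state. The standard state of a free energy for dissolved molecules is the fixed reference concentration assigned to every species. On that footing the step has a barrier of 36.8 kcal/mol above the separated molecules, in free energy (harmonic, 1 M) at ωB97M-V/def2-TZVP//B3LYP-D3(BJ)/def2-SVP in the gas phase. With the low modes treated separately, the same footing gives a barrier of 37.3 kcal/mol above the separated molecules, in free energy (low modes after Grimme, 1 M) at ωB97M-V/def2-TZVP//B3LYP-D3(BJ)/def2-SVP in the gas phase.

Where does the count begin? The two molecules can stand apart, or they can lie together in a complex at the reactant end of the path. Starting from that complex, the saddle point has a barrier of 37.2 kcal/mol above the complex of the two partners, in electronic energy at ωB97M-V/def2-TZVP//B3LYP-D3(BJ)/def2-SVP in the gas phase. The free energy from this same start is a barrier of 36.3 kcal/mol above the complex of the two partners, in free energy (harmonic, 1 M) at ωB97M-V/def2-TZVP//B3LYP-D3(BJ)/def2-SVP in the gas phase.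

How far apart do the two zeros lie? Counted from the complex of the two partners the barrier in electronic energy at B3LYP-D3(BJ)/def2-SVP in the gas phase is 13.3 kcal/mol higher than counted from the separated molecules. The depth of the complex is no sharp number here: in a double-zeta basis close partners borrow each other's basis functions, and that lowers both the complex and the transition state by a few kcal/mol against the separated molecules.

That leaves the question of where the step leads.

The path has a reaction energy of 1.1 kcal/mol between the minima at the two ends of the path, in electronic energy at B3LYP-D3(BJ)/def2-SVP in the gas phase.

The step has a reaction energy of 0.1 kcal/mol between the minima at the two ends of the path, in electronic energy at ωB97M-V/def2-TZVP//B3LYP-D3(BJ)/def2-SVP in the gas phase.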